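`O=C(C(F)(F)F)[C@:8]1(C(F)(F)F)[CH2:9][C:1](=O)[O:6]1`

Take C9-C1 and C8-O6, the two bonds that have to break, and find them in the reaction as drawn: `O=C(C(F)(F)F)[C@:8]1(C(F)(F)F)[CH2:9][C:1](=O)[O:6]1>>O=[C:1]=[O:6].O=C(C(F)(F)F)[C:8](C(F)(F)F)=[CH2:9]`. As drawn, from left to right, this step is a loss of carbon dioxide from a beta-lactone ([2+2] cycloreversion to an alkene).

What do you have on the left? The reactant `O=[C:1]1[CH2:9][C@:8](C(=O)C(F)(F)F)(C(F)(F)F)[O:6]1` is one molecule with a four-membered ring. Which atoms make up that ring? You walk from C8 to C9, then to the carbonyl carbon C1, then to the ring oxygen O6, and back to C8. What sits on each of them? C9 is a methylene group with its two hydrogens. C1 carries a doubly bonded oxygen outside the ring. C8 has no hydrogen: beside C9 and O6 it bears a trifluoromethyl group and a trifluoroacetyl group, and the drawing gives C8 a defined configuration.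

And on the right? You have two molecules. One is carbon dioxide, `O=[C:1]=[O:6]`, made of C1, O6 and the oxygen that C1 carried outside the ring. The other is `O=C(C(F)(F)F)[C:8](C(F)(F)F)=[CH2:9]`, an alkene with C9 as its methylene end and C8 as its other end.

What is new on the product side? C9-C8 rises to a double bond, and O6-C1 rises to a double bond. Both pairs of atoms are already bonded on the left, and no pair is newly joined. C8 now has three neighbours, and its defined configuration is gone.

Electronic energies in the gas phase are used throughout; reaction energies are differences between the separate, relaxed molecules of the two sides; only the level of the energy changes: the geometries are those of B3LYP-D3(BJ)/def2-SVP. This step's reaction energy is -15.2 kcal/mol at B3LYP-D3(BJ)/def2-SVP and -22.8 kcal/mol at B3LYP-D3(BJ)/def2-TZVP, a shift of -7.6 kcal/mol. Over 172 counted steps of this class, the median shift is -6.0 kcal/mol, with eight of ten between -6.7 kcal/mol and -5.1 kcal/mol; this step is among those counted and lies under that span. With a further step of this class in hand, the reaction energy at B3LYP-D3(BJ)/def2-TZVP is estimated as the one at B3LYP-D3(BJ)/def2-SVP less 6.0 kcal/mol; the margin is 0.9 kcal/mol, that span's farthest reach from its median; it is the shift's spread that the margin measures: how near either level comes to the true value is another matter. For this step the rule yields -15.2 kcal/mol less 6.0 kcal/mol, that is -21.2 kcal/mol; the calculation at B3LYP-D3(BJ)/def2-TZVP has -22.8 kcal/mol; 1.6 kcal/mol apart, outside the margin.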